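In `C/[N:8]=[C:6](\c1ccc(-c2cccnc2)cc1)[N:3]=[N+:9]=[N-:7]>>C[n:8]1[c:6](-c2ccc(-c3cccnc3)cc2)[n:3][n:9][n:7]1`, the bond that has to be made is N8-N7, and it joins the two ends of the open chain of atoms N8, C6, N3, N9 and N7. The step drawn here, read from left to right, is an azide-tetrazole ring closure.

None of the bonds along this chain has to be broken outright, and what remains to be described is how the bonds between its atoms are written on each side. The reactant is an imidoyl azide. C6 carries a double bond to N8 and a single bond to N3, and N3 is the attached nitrogen of the azide group, whose central atom N9 bears a formal positive charge and whose terminal atom N7 bears a formal negative charge. N8 carries a methyl group. The third substituent on C6 is a phenylene ring, and the para position of that ring holds a pyridine ring, joined through the carbon meta to the pyridine nitrogen. None of the five chain atoms carries a hydrogen.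

The product is a neutral tetrazole, with no formal charge on any atom as drawn, and its ring of five atoms holds four nitrogens and one carbon. Written with localised bonds, N8-C6 and N3-N9 drop to single bonds and C6-N3 gains double-bond character. N8 is bonded in the product to the methyl carbon, to C6 and to N7.

The structures are the gas-phase ones throughout, and a solvent model is laid on them in single-point calculations; barriers are heights above the reactant at its lowest located minimum; one level serves throughout, B3LYP-D3(BJ)/def2-SVP, and the energies are electronic. From the gas phase to a conductor-like polarizable continuum model of toluene this step's barrier goes from 13.0 kcal/mol to 12.7 kcal/mol, a shift of -0.3 kcal/mol with the change of medium. Taking the 414 counted steps of the class together, this change of medium moves the barrier by -0.6 kcal/mol in the median; -0.9 kcal/mol to -0.2 kcal/mol covers eight of ten steps; this step is one of the counted; it lies within that span. Where a further step of this class comes in, the estimate of the barrier in the conductor-like model of toluene is the value in the gas phase less 0.6 kcal/mol; the margin that goes with the estimate is 0.4 kcal/mol, the span's greatest distance from the median; what the margin covers is the shift's spread among the counted steps, not a model's error; the margin of this class is larger than half of its median shift (0.4 kcal/mol against 0.6 kcal/mol): in eight of ten counted steps the barrier shifts the same way, by -0.9 kcal/mol at one end and -0.2 kcal/mol at the other. With this step's own numbers the rule reads 13.0 kcal/mol less 0.6 kcal/mol, or 12.4 kcal/mol, beside 12.7 kcal/mol computed in the conductor-like model of toluene, so that 0.3 kcal/mol lies between the two, inside the margin; the barrier in the gas phase, left as it is, lies just as far from the value computed in the conductor-like model of toluene, 0.3 kcal/mol.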